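I start at the reactant end of the path, with the structures as drawn. `CO[C@H:2]1[C:6](=O)[CH:9]=[C:5]1Br>>CO/[CH:2]=[C:5](\Br)[CH:9]=[C:6]=O`

I read the left side. The ring has four atoms, all of them carbon. C2 carries the methoxy group and a hydrogen, and it is the one stereocentre. C6 is the carbonyl carbon. C9 carries a hydrogen. C5 carries the bromine. Walking round the ring, I go from C2 to C6, on to C9, on to C5 and back to C2. The double bond drawn inside the ring is C9-C5.

Now the right side. The ring is gone. I find an open chain: the methoxy group on C2, C2 doubly bonded to C5, the bromine still on C5, then C9, then C6 with its oxygen. C6 now has two double bonds, one to C9 and one to the oxygen. C2 is a stereocentre no longer.

As drawn, from left to right, this step is an electrocyclic ring opening of a cyclobutenone to a vinylketene.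

I list what has to change. C6-C2 breaks. It is the one bond that breaks, and no bond forms between atoms that were apart. C5-C2 rises to a double bond. C6-C9 rises to a double bond. C9-C5 drops to a single bond. That makes four bonds, and every one of them belongs to the ring.

Three questions stay open. Does the path stop anywhere between its two ends? Where along it does the transition state lie? How high is that transition state, and where do the two ends stand against each other? I take them as the path brings them.

I need two conventions in place. The bond orders are of Wiberg's kind, in the IAO basis. Barriers are counted from the minimum at the reactant end of the path; unless something else is named they are given in electronic energy, in the gas phase, at B3LYP-D3(BJ)/def2-SVP.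

My gauge is C6-C2, the bond that breaks. I will watch its length and its bond order. I put my eye on C2 and C6. At 1% of the stretch of the path in which the bonds change the electronic energy at B3LYP-D3(BJ)/def2-SVP in the gas phase is 6.0 kcal/mol above the minimum at the reactant end of the path, with C6-C2 at 1.64 Å (bond order 0.83).

Next I look for the top of the climb. Where is it? The transition state lies at 56% of the stretch of the path in which the bonds change, and judged by how far the bond changes have come, the transition state is central. Now the bond I am watching. C6-C2 is half changed at 53% of the stretch of the path in which the bonds change.

And the height of the saddle point? The calculation finds a barrier in electronic energy above the minimum at the reactant end of the path at B3LYP-D3(BJ)/def2-SVP in the gas phase that comes to 19.1 kcal/mol. Right beside it stands a barrier in electronic energy above the minimum at the reactant end of the path at ωB97M-V/def2-TZVP//B3LYP-D3(BJ)/def2-SVP in the gas phase that comes to 23.4 kcal/mol.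

Is there an intermediate anywhere on the way? The path runs in one stage.

I go on to the far side of the saddle point. The gap between C2 and C6 is still what I look at. At 75% of the stretch of the path in which the bonds change the electronic energy at B3LYP-D3(BJ)/def2-SVP in the gas phase is 13.8 kcal/mol above the minimum at the reactant end of the path, with C6-C2 at 2.31 Å (bond order 0.17). At 75% of that stretch the path is not yet at its end: the energy there lies 18.7 kcal/mol above the minimum at the product end of the path. The step comes out with a -4.9 kcal/mol reaction energy in electronic energy between the minima at the two ends of the path at B3LYP-D3(BJ)/def2-SVP in the gas phase.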